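The cyanomethyl member is `C[C@:1]1(CC#N)[CH:8]=[CH:6][O:5]1>>C/[C:1](CC#N)=[CH:8]/[CH:6]=[O:5]`, and the difluoromethyl member is `C[C@@:1]1(C(F)F)[CH:8]=[CH:6][O:5]1>>C/[C:1](C(F)F)=[CH:8]/[CH:6]=[O:5]`. The two reactions drawn here belong to one class: read from left to right, each is a four-electron ring opening of a 2H-oxete.

What stays the same in both reactions is the skeleton: each reactant is a four-membered ring of one oxygen and three carbons, with a methyl group on its saturated carbon. Around the ring the atoms run C1, C8, C6, O5 and back to C1, and C6 and C8 share the drawn double bond. In both members the O5-C1 bond breaks, and the ring opens. O5-C6 rises to a double bond, C8-C1 rises to a double bond, and C6-C8 drops to a single bond. The one group changed from one member to the other stands directly on C1, the atom that loses its bond to O5: it is a cyanomethyl group in the cyanomethyl member and a difluoromethyl group in the difluoromethyl member. Each product is an open-chain unsaturated aldehyde, with C6 as the aldehyde carbon, O5 as its oxygen, and the methyl group and the changed group both on C1.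

Every barrier below is computed at B3LYP-D3(BJ)/def2-SVP in the gas phase; the geometries come from B3LYP-D3(BJ)/def2-SVP for both kinds of energy, the harmonic frequencies from the same level; a barrier means, for both members, the height above the reactant at its lowest located minimum; two barriers that lie 1.0 kcal/mol or less apart count as too close to call; to get the zero-point-corrected energy, the harmonic vibrations' zero-point energy is added to the electronic energy. In electronic energy one finds a barrier of 25.8 kcal/mol for the cyanomethyl member and of 24.8 kcal/mol for the difluoromethyl member; with 1.0 kcal/mol between the two, the barriers are too close to call. For the cyanomethyl member the barrier in the zero-point-corrected energy is 24.0 kcal/mol, for the difluoromethyl member it is 22.9 kcal/mol; the gap is 1.1 kcal/mol, and the lower barrier is the difluoromethyl member's. The barriers move by -1.8 kcal/mol for the cyanomethyl member and by -1.9 kcal/mol for the difluoromethyl member between electronic energy and the zero-point-corrected energy; with its sign, as the difluoromethyl member's barrier less the cyanomethyl member's, the gap reads -1.0 kcal/mol and then -1.1 kcal/mol: a move of 0.1 kcal/mol. With 368 pairs of 264 reactions of this class counted, the same change of the kind of energy moves a barrier by 1.8 kcal/mol in the median and a pair's gap by 0.1 kcal/mol, sizes without sign; eight of ten gaps move by 0.3 kcal/mol or less; among the 296 pairs with a called gap in electronic energy the order is the same in the zero-point-corrected energy for 291, the other way round for none and too close to call for 5; this pair is one of those counted. Turning to a further pair of the class, the gap in the zero-point-corrected energy is estimated as the gap in electronic energy, plus or minus 0.3 kcal/mol in eight cases of ten; the barriers themselves move at least twice as far: 1.8 kcal/mol in the median against 0.1 kcal/mol; these numbers are on the change of the kind of energy alone, not on how true the harmonic treatment is. Worked on this pair: a move of 0.1 kcal/mol, within the 0.3 kcal/mol that eight of ten keep; and an order that cannot be called in electronic energy is called in the zero-point-corrected energy: the lower barrier is the difluoromethyl member's.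

How often such an estimate holds was counted on some computed cases of the class; for further cases it may hold less often.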